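The azide `COC(=O)C[N:3]=[N+:8]=[N-:2]` carries its chain of three nitrogens on a methylene group, and that methylene is joined to the carbonyl carbon of a methyl ester. N3 is the nitrogen bonded to this methylene, N8 is the middle nitrogen with the formal positive charge, and N2 is the terminal nitrogen with the formal negative charge. The alkyne `[CH:5]#[C:1]Cc1ncco1` is terminal: C5 bears the hydrogen, and C1 bears a methylene group. That methylene links C1 to a five-membered ring holding one oxygen and one nitrogen, at the ring carbon that stands between those two atoms.

The reaction as drawn is `COC(=O)C[N:3]=[N+:8]=[N-:2].c1coc(C[C:1]#[CH:5])n1>>COC(=O)C[n:3]1[n:8][n:2][cH:5][c:1]1Cc1ncco1`.

As drawn, from left to right, this step is a 1,3-dipolar cycloaddition of an azide to an alkyne.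

Two new bonds appear in the drawing, N3-C1 and N2-C5, and a five-membered ring closes with N3, N8, N2, C5 and C1 as its atoms. No bond is drawn as breaking: two molecules become one, and the ester group and the ring with oxygen and nitrogen are carried across unchanged. In the new ring the methylene with the ester group stands on N3, the methylene with the other ring stands on C1, and C5 keeps its hydrogen. The formal charges on N8 and N2 are absent from the product as drawn.

For the energies that come next, the level is B3LYP-D3(BJ)/def2-SVP in the gas phase, the energies are given in electronic energy and a barrier is counted from the complex of the two partners, unless something else is named. The charges are IAO charges and the bond orders are of Wiberg's kind, in the IAO basis.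

The atoms to look at are the two pairs that must join, N3 with C1 and N2 with C5. 24% into the stretch of the path in which the bonds change, the electronic energy at B3LYP-D3(BJ)/def2-SVP in the gas phase stands at 18.2 kcal/mol above the complex of the two partners; N3-C1 is 2.28 Å long (bond order 0.21), N2-C5 is 2.18 Å long (0.26).

Where on this stretch does the transition state lie? The transition state comes at 30% of the stretch of the path in which the bonds change.

How high does it stand? The climb to it is a barrier that comes to 18.5 kcal/mol above the complex of the two partners, in electronic energy at B3LYP-D3(BJ)/def2-SVP in the gas phase. Beside it stands a barrier that comes to 22.9 kcal/mol above the complex of the two partners, in electronic energy at ωB97M-V/def2-TZVP//B3LYP-D3(BJ)/def2-SVP in the gas phase.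

How far have the two forming bonds changed at that point? At the transition state the two forming bonds stand, on average, at 22% of their change in bond order; under 40% counts as early and over 60% as late, so it is early; the per cent of the stretch measures something else, the place on the way. The path has a single stage.

The same four atoms, N3, C1, N2 and C5, are the ones to read again further along. 97% into the stretch of the path in which the bonds change, the electronic energy at B3LYP-D3(BJ)/def2-SVP in the gas phase stands at 55.9 kcal/mol below the complex of the two partners; N3-C1 is 1.49 Å long (bond order 1.14), N2-C5 is 1.40 Å long (1.27).

At 97% of that stretch the path is not yet at its end: the energy there lies 13.5 kcal/mol above the minimum at the product end of the path. The calculation gives a -69.4 kcal/mol reaction energy between the minima at the two ends of the path, in electronic energy at B3LYP-D3(BJ)/def2-SVP in the gas phase.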